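Look at the ketone `C[C@@H:3]1[C:9](=[O:5])[CH2:1][CH:8]=[C:2]1c1ccccc1F` for what hangs on the atoms that take part. C3 carries a methyl group and one hydrogen, and it is drawn as a stereocentre with its configuration marked. C2, its neighbour, carries the aryl group, a phenyl ring with fluorine on the ring carbon next to the point of attachment. C8 carries one hydrogen and C1 carries two, a plain methylene. C9 is the carbonyl carbon, O5 is its oxygen, and it has C3 on one side and C1 on the other. The molecule is a five-membered ring, running C3, C9, C1, C8 and C2, with one carbon-carbon double bond in it, drawn between C8 and C2.

The reaction as drawn is `C[C@@H:3]1[C:9](=[O:5])[CH2:1][CH:8]=[C:2]1c1ccccc1F>>C/[CH:3]=[C:2](/c1ccccc1F)[CH:8]=[CH2:1].[C-:9]#[O+:5]`. As drawn, from left to right, this step is a cheletropic loss of carbon monoxide from a cyclic ketone to a diene.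

Two bonds break, both at the carbonyl carbon: C3-C9 breaks and C1-C9 breaks. C9 leaves with O5 as carbon monoxide, `[C-:9]#[O+:5]`, and C9-O5, drawn as a double bond in the ketone, is drawn as a triple bond in that product. What stays behind is the diene `C/[CH:3]=[C:2](/c1ccccc1F)[CH:8]=[CH2:1]`. Its skeleton is a chain of four carbons running C3, C2, C8, C1. All three links of that chain are already present in the ketone, and what changes is where the double bonds sit. C3-C2 rises to a double bond, C8-C1 rises to a double bond, and C2-C8 drops to a single bond.

The groups stay where they were. The methyl group and the hydrogen remain on C3, which is now one end of the diene and is drawn as a stereocentre no longer. The aryl group remains on C2, an inner carbon of the chain, and C8, the other inner carbon, keeps its one hydrogen. C1 is the other end of the diene, a terminal methylene group with two hydrogens. The two breaking bonds are different as drawn: C3-C9 runs to the carbon with the methyl group, next to the aryl-bearing carbon, and C1-C9 runs to the methylene carbon.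

Energies are electronic, at B3LYP-D3(BJ)/def2-SVP in the gas phase, counted from the minimum at the reactant end of the path; how far a bond has come means the share made of its change in Wiberg bond order between the path's two ends. The barrier comes to 57.3 kcal/mol, the reaction energy to +30.4 kcal/mol. The saddle point in numbers: C3-C9 2.04 Å (bond order 0.44) and C1-C9 2.27 Å (bond order 0.33). There the two breaking bonds have come 60% of their way on the mean; in its class, 333 steps computed alike, the median is 58% and eight of ten lie between 56% and 60%: this step lies at the upper edge of that span, within a point of its end. Of these steps the half with a reaction energy of +28.4 kcal/mol or under has its saddle points at a median of 57%, the other half at 58%: within a point of each other: in this class the two halves do not part; this step is of the more uphill half. Three classes computed alike, in the order of their median reaction energies, each with that median and with the median of how far the bonds have come at its saddle points: a retro-Diels-Alder loss of dinitrogen from a 3,6-dihydropyridazine to a diene, 274 steps: -31.5 kcal/mol, 38%; a 1,3-dipolar cycloaddition of a diazo compound to an alkene, 657 steps: -23.3 kcal/mol, 34%; this step's class, 333 steps: +28.4 kcal/mol, 58%. Eight of ten or more of the steps of this step's class keep within 2 points of its median; allow for as much on a next step of the class. At the more reliable ωB97M-V/def2-TZVP the median reaction energy for the 1,3-dipolar cycloaddition of a diazo compound to an alkene would be about -31 kcal/mol in place of -23.3 kcal/mol.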